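`COc1ccc([S@@:7](=O)[O:6][CH2:1][C:4]#[C:9]C)cc1`

Right. I start with the ring in which the bonds change. Five reacting atoms make it up: S7, O6, C1, C4 and C9. I write the step out as drawn: `COc1ccc([S@@:7](=O)[O:6][CH2:1][C:4]#[C:9]C)cc1>>COc1ccc([S:7](=O)([C:9](C)=[C:4]=[CH2:1])=[O:6])cc1`. As drawn, from left to right, this step is a [2,3] rearrangement of a propargyl sulfinate to an allenyl sulfone.

I read the left side atom by atom. S7 carries the benzene ring with its methoxy group. It also carries one oxygen drawn double, and O6 drawn single. O6 is joined to C1, a methylene carbon. C1 is joined to C4. C4 is triple-bonded to C9, and C9 bears a methyl group.

Now the right side. S7 has the same benzene ring and two oxygens drawn double, O6 among them. S7 is joined to C9. C9 still bears its methyl group and is double-bonded to C4. C4 is double-bonded to C1, which is now a methylene end.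

So I can name the changes. C9-S7 forms. C1-O6 breaks. O6-S7 rises to a double bond. C4-C1 rises to a double bond. C9-C4 is triple on the left and double on the right. The drawing leaves the course of the path open. I follow it from the reactant end.

I fix my terms. Here the level is B3LYP-D3(BJ)/def2-SVP in the gas phase, energies are told in electronic energy and a barrier is measured from the minimum at the reactant end of the path, save where something else is named. Bond orders are Wiberg bond orders in the IAO basis.

I watch S7 and C9, and also C1 and O6. 24% into the stretch of the path in which the bonds change, the electronic energy at B3LYP-D3(BJ)/def2-SVP in the gas phase stands at 29.3 kcal/mol above the minimum at the reactant end of the path; C9-S7 is 2.25 Å long (bond order 0.25), C1-O6 is 1.50 Å long (0.84).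

Where does the transition state lie on this stretch? 48% of the stretch of the path in which the bonds change lies before the transition state. How high is it? The climb comes out as a barrier of 32.8 kcal/mol at B3LYP-D3(BJ)/def2-SVP in the gas phase, in electronic energy, above the minimum at the reactant end of the path. Beside it stands a barrier of 27.6 kcal/mol at ωB97M-V/def2-TZVP//B3LYP-D3(BJ)/def2-SVP in the gas phase, in electronic energy, above the minimum at the reactant end of the path.

How far have the two bonds changed at that saddle point? At the transition state the two forming and breaking bonds stand, on average, at 55% of their change in bond order; under 40% counts as early and over 60% as late, so it is central; the per cent of the stretch measures something else, the place on the way. Which of the two has come further? C9-S7 is further along than C1-O6 at the transition state. Do C9-S7 and C1-O6 change together or one after the other? Along the path C1-O6 lags behind C9-S7. I pin each bond down. C9-S7 reaches half of its change at 32% of the stretch of the path in which the bonds change, and C1-O6 reaches half of its change at 59% of that stretch. The path has a single stage.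

Now C1 and O6 once more, and S7 and C9 with them. 98% into the stretch of the path in which the bonds change, the electronic energy at B3LYP-D3(BJ)/def2-SVP in the gas phase stands at 14.0 kcal/mol above the minimum at the reactant end of the path; C9-S7 is 1.88 Å long (bond order 0.68), C1-O6 is 2.49 Å long (0.05). From the point at 98% of that stretch the energy has 15.0 kcal/mol yet to fall to the minimum at the product end of the path. The step has a reaction energy of -1.0 kcal/mol at B3LYP-D3(BJ)/def2-SVP in the gas phase, in electronic energy, between the minima at the two ends of the path. Oxidised sulfur needs a larger basis than def2-SVP. With the geometries unchanged, a better level, ωB97M-V/def2-TZVP, gives this step a reaction energy of -13.1 kcal/mol.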